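In this case two small molecules meet, and the reactive ends of both can be read directly from the drawing. In the sulfide `CCSC` the sulfur carries an ethyl group and a methyl group. In the peroxy acid `N#Cc1cccc(C(=O)OO)c1` a benzene ring holds two substituents in a meta relation, a cyano group and a peroxycarboxylic acid group, with one ring carbon between the two substituted positions. The cyano group therefore stands apart from the peroxy group, joined to it only through the ring.

With labels, the reaction is `CC[S:7]C.N#Cc1cccc([C:5](=[O:4])[O:8][OH:1])c1>>CC[S@@:7](C)=[O:1].N#Cc1cccc([C:5]([OH:4])=[O:8])c1`. On the left, a continuous sequence of bonds leads from H1 through O1 and O8 to the carbonyl carbon C5, and C5 is doubly bonded to O4. The sulfur S7 is bonded to none of these atoms. On the right, O1 stands on S7 in the sulfoxide `CC[S@@](C)=O`, and the other product is the carboxylic acid `N#Cc1cccc(C(=O)O)c1`.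

Reading across the arrow, the outer peroxy oxygen O1 passes to the sulfur. The sulfide has no stereocentre as drawn, whereas the sulfoxide has one at S7. The hydrogen H1 does not travel with O1, for it stands on O4 in the acid. The carbonyl oxygen of the peroxy acid thus becomes the hydroxyl oxygen of the acid, and the inner peroxy oxygen becomes its carbonyl oxygen. The ethyl group, the methyl group, the ring and the cyano group keep all their bonds, and every atom on both sides is drawn without a formal charge.

Energies are electronic, at B3LYP-D3(BJ)/def2-SVP; the barrier is counted from the complex of the two partners; each number in a solvent rests on single points at the gas-phase geometries and is set against the gas phase; 0.5 kcal/mol or less counts as about the same. The calculation finds a barrier of 12.0 kcal/mol in the gas phase for this oxygen transfer. The conductor-like model lowers the barrier by 2.8 kcal/mol in acetonitrile and lowers it by 1.5 kcal/mol in toluene. SMD lowers the barrier by 1.9 kcal/mol in acetonitrile and lowers it by 0.9 kcal/mol in toluene. Between the conductor-like model and SMD the barrier differs most for acetonitrile: by 0.9 kcal/mol, SMD's being the higher. Charges are IAO charges. The named atoms are the sulfur S7, the peroxy oxygens O1 and O8, the hydrogen H1, the carbonyl carbon C5 and the carbonyl oxygen O4: S7-O1 and H1-O4 form, O1-H1 and O1-O8 break, O8-C5 rises to a double bond and C5-O4 drops to a single bond. At the transition state the named atoms bear 0.56 e more charge, signs aside, than at the reactant end of the path. Take 100 steps computed alike whose named atoms bear over 0.10 e more charge, signs aside, at the transition state: acetonitrile in the conductor-like model lowers the barrier in 62 of them, leaves it about the same in 21 and raises it in 17; this step is among the 62 with the lower barrier; in SMD acetonitrile lowers this step's barrier.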